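`CC1O[CH:9]([OH:1])[CH2:7]O[C:3]1=[O:4]`

With C7-C3 and O4-H1 to be made and C9-C7 and O1-H1 to be broken, how far apart do the barriers of this step lie in two kinds of calculation, where does the step stand among its class, and what is to be allowed for on a next step of that class? The reaction as drawn is `CC1O[CH:9]([OH:1])[CH2:7]O[C:3]1=[O:4]>>CC(O[CH:9]=[O:1])[C:3]1([OH:4])O[CH2:7]1`. The steps of one class all share one pattern of changing bonds between the same elements; in this step a carbon-carbon bond forms, a hydrogen-oxygen bond forms, a carbon-carbon bond breaks, a hydrogen-oxygen bond breaks, a carbon-oxygen single bond becomes a double bond and a carbon-oxygen double bond becomes a single bond; the members are steps that start from one molecule, taken from two public data sets and computed anew. Of a structure only the changing bonds, and which of them have an atom in common, decide on membership; 10 non-hydrogen atoms is the largest member's size. The reactant is a cyclic ester with a six-membered ring, which runs from C3 through the carbon bearing the methyl group, an oxygen, C9, C7 and a second oxygen back to C3. C3 carries the carbonyl oxygen O4. C9 carries the hydroxyl group of O1 and H1 and one hydrogen, and C7 is a methylene group. H1 passes from O1 to O4, and C7 passes from C9 to C3. C9-O1 rises to a double bond and C3-O4 drops to a single bond. At the saddle point the reacting atoms form a ring of six atoms. The product has a new three-membered ring of C3, C7 and the oxygen already bonded to both, with a hydroxyl group on C3, and C9 is now the carbon of a formate ester on the methyl-bearing carbon, with one hydrogen. Counted from the minimum at the reactant end of the path: electronic energies, gas phase, geometries from B3LYP-D3(BJ)/def2-SVP throughout. This step's barrier is 67.8 kcal/mol at B3LYP/def2-SVP and 67.0 kcal/mol at B3LYP-D3(BJ)/def2-SVP: it moves by -0.8 kcal/mol. The class's own record, 178 steps computed alike: a median move of -0.9 kcal/mol, eight of ten from -1.9 kcal/mol to 0.0 kcal/mol: this step lies inside that span. Here the allowance outweighs the class's median move, -0.9 kcal/mol; for a next step computed alike expect the barrier at B3LYP-D3(BJ)/def2-SVP within 1.0 kcal/mol of its barrier at B3LYP/def2-SVP plus the class's median: of the steps counted, eight of ten or more bear that out. If nothing is added, this step's barrier at B3LYP/def2-SVP is 0.8 kcal/mol off the one at B3LYP-D3(BJ)/def2-SVP; with the median added the sum reads 66.9 kcal/mol and misses by 0.1 kcal/mol: within the allowance. This step is one of the 178 steps counted.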